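Which bonds change in this step, `c1(Cl)cc(Cl)cc(Cl)c1-n1nc(SC)c2c1nc(Cc1ccccc1)[nH:2][c:8]2=[O:3].C[OH:5]>>c1(cc(c(-n2nc(c3[c:8]([n:2]c(Cc4ccccc4)nc32)[OH:3])SC)c(Cl)c1)Cl)Cl.C[OH:5]`, and what does it cost?

Begin with the groups on and beside the reacting atoms. N2 carries H2. One of its ring neighbours is C8, and the other is the ring carbon that bears the benzyl group. C8 is the carbonyl carbon: it holds O3 by a double bond, and its other ring neighbour is a carbon shared with the fused ring. Elsewhere on the ring system stand a methylsulfanyl group and a trichlorophenyl group. The methanol brings O5, which carries a methyl group and H5.

Now compare the two sides. On the left, H2 sits on N2 and H5 sits on O5. On the right, the former H5 sits on O3 and the former H2 sits on O5. So O3-H5 and H2-O5 form, while N2-H2 and H5-O5 break. As drawn, C8-O3 turns into a single bond.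

What happens here is a proton shift from a nitrogen to the oxygen of the carbonyl group beside it, with methanol carrying the proton.

That leaves several open questions. How long are the forming and breaking bonds at the transition state? How much of each bond is present there? What has become of the carbonyl bond? And how high does the barrier lie?

Take the lengths, with the two outer pictures as reference. The reactant side has N2-H2 measuring 1.02 Å at the path's reactant end and H5-O5 measuring 0.98 Å at the path's start. The product side has O3-H5 of length 0.99 Å at the path's end and H2-O5 measuring 0.98 Å at the product end of the path.

Now the saddle point itself. O3-H5 at the saddle, 1.24 Å, is longer than H2-O5, 1.18 Å. Beside them stand N2-H2 measuring 1.32 Å in the transition state and H5-O5 measuring 1.19 Å at the saddle.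

Lengths alone give only part of the picture, so turn to the bond orders. The Wiberg bond orders were taken from GFN2-xTB. The forming bonds show a bond order of 0.38 for O3-H5 at the saddle and a bond order of 0.50 for H2-O5. The breaking bonds show a bond order of 0.37 for N2-H2 and a bond order of 0.45 for H5-O5. The carbonyl bond comes with a bond order of 1.37 for C8-O3.

Last comes the energy. Energies are gas-phase electronic energy, counted from the complex of both partners. Both geometries and energies are those of the neural network potential OrbMol v2. The potential aims to copy ωB97M-V/def2-TZVPD. A small network trained on like steps at the potential's target DFT level corrected each electronic energy. The calculation returns a 16.6 kcal/mol barrier. For the step as drawn, there is an energy of reaction of 5.7 kcal/mol from start to end of the path, where the products remain together as one complex. The start is one located arrangement of the partners, in one conformer, which need not be the lowest. Zero-point energy is not part of the electronic energies, and a hydrogen moves in this step.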